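Here are the two reactants on the board: `Fc1cc(F)cc([C@:1]23O[C@H:4]([CH:5]=[CH:6]2)[C:3](C(F)(F)F)=[C:7]3C(F)(F)F)c1`, the 3,5-difluorophenyl member, and `FC(F)(F)[C:3]1=[C:7](C(F)(F)F)[C@@H:1]2O[C@H:4]1[CH:5]=[CH:6]2`, the hydrogen member. What sits on the atoms that matter? C3 and C7 are joined by a double bond, and each carries a trifluoromethyl group. C1 and C4 are the bridgeheads, linked to each other through the ring oxygen. C5 and C6 hold the other double bond, with C5 on C4 and C6 on C1. C4 has a hydrogen in both members.

Now follow the labels through the reaction: `Fc1cc(F)cc([C@:1]23O[C@H:4]([CH:5]=[CH:6]2)[C:3](C(F)(F)F)=[C:7]3C(F)(F)F)c1>>Fc1cc(F)cc(-[c:1]2o[cH:4][cH:5][cH:6]2)c1.FC(F)(F)[C:3]#[C:7]C(F)(F)F`. Two bonds break, C1-C7 and C4-C3, and you get a furan that keeps the group from C1, plus an alkyne bearing both trifluoromethyl groups. Where is the one change? It stands on C1 itself, an atom that loses a bond: an aryl ring in one member, a hydrogen in the other.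

What would you expect from the structures alone? The forecaster reasoned that an aryl ring on C1 would overlap with the pi system of the furan as it develops. It expected hydrogen to offer no such overlap. It thought the fluorines would weaken that help somewhat, yet it judged that an aryl ring would still do this job better than hydrogen. The forecaster argued that the aryl ring in the reactant would press against the trifluoromethyl group on C7 and that this pressure would ease as C1-C7 stretched. The forecaster concluded that the 3,5-difluorophenyl member should have the lower barrier. It reasoned that the place at the bridgehead and the fluorines would limit the gap.

Barriers are counted from the reactant at its lowest located minimum; unless something else is named they are given in electronic energy, in the gas phase, at ωB97M-V/def2-TZVP//B3LYP-D3(BJ)/def2-SVP. The blind forecast that the 3,5-difluorophenyl member would have the lower barrier holds: the barrier in electronic energy above the reactant at its lowest located minimum at ωB97M-V/def2-TZVP//B3LYP-D3(BJ)/def2-SVP in the gas phase for the 3,5-difluorophenyl member, 35.9 kcal/mol, is lower than that for the hydrogen member, 37.9 kcal/mol. On the size of that gap, the blind forecast of 2.5 kcal/mol for the gap by which the 3,5-difluorophenyl member would lie below the other, both barriers taken in electronic energy above the reactant at its lowest located minimum at ωB97M-V/def2-TZVP//B3LYP-D3(BJ)/def2-SVP in the gas phase, came out 0.5 kcal/mol too large, which counts as a hit. Read from one member to the other, the barrier in electronic energy above the reactant at its lowest located minimum at ωB97M-V/def2-TZVP//B3LYP-D3(BJ)/def2-SVP in the gas phase of the 3,5-difluorophenyl member lies 2.0 kcal/mol below that of the hydrogen member.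

Now go to the two transition states and take the breaking bonds one at a time. By bond order is meant the Wiberg bond order in the IAO basis, by charge the IAO charge, at B3LYP-D3(BJ)/def2-SVP. Keep your finger on C1, the carbon with the change, and ask about its bond to C7. How far has it come? The share of its change in bond order that C1-C7 has made at the transition state of the 3,5-difluorophenyl member, 70%, is larger than that at the transition state of the hydrogen member, 62%. And the bond at the other bridgehead? The share of its change in bond order that C4-C3 has made at the transition state of the hydrogen member, 62%, is larger than that at the transition state of the 3,5-difluorophenyl member, 55%. At the transition state of the hydrogen member, C4-C3 and C1-C7 are about equally far along.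

Where on the path do these saddle points stand? The transition state is late in both members.

What do you find in the charges? The charge on C1 at the transition state of the 3,5-difluorophenyl member, 0.21 e, is more positive than that at the transition state of the hydrogen member, 0.06 e. At the other bridgehead and its partner carbon, the two members are about the same in the charge on C4 and the charge on C3, all at the transition state.

Where does the step end? The reaction energy in electronic energy between the separate, relaxed molecules of the two sides at ωB97M-V/def2-TZVP//B3LYP-D3(BJ)/def2-SVP in the gas phase for the hydrogen member, 25.8 kcal/mol, is higher than that for the 3,5-difluorophenyl member, 23.2 kcal/mol.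

Finally, compare the barriers at the level used for the geometries: the barrier in electronic energy above the reactant at its lowest located minimum at B3LYP-D3(BJ)/def2-SVP in the gas phase for the hydrogen member, 32.3 kcal/mol, is higher than that for the 3,5-difluorophenyl member, 28.8 kcal/mol.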